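An imine carbon and an aminooxy oxygen stand at the two ends of a pair of methylene groups in `[H]/N=[CH:4]/[CH2:8][CH2:9][O:7]N>>[CH2:9]=[CH2:8].[H]/N=[CH:4]/[O:7]N`. The bonds that change in this step: a carbon-oxygen bond forms, a carbon-carbon bond breaks, a carbon-oxygen bond breaks and a carbon-carbon single bond becomes a double bond; the members of its class, steps that start from one molecule, drawn from two public data sets and recomputed here, share this pattern. Membership goes by the changing bonds and by which of them share an atom, not by what else the molecule bears; the largest member has 10 non-hydrogen atoms. The reactant is an unbranched chain of six non-hydrogen atoms: an imine nitrogen bearing one hydrogen, then C4, C8, C9, O7 and a terminal amino nitrogen. C4 is the imine carbon; besides its double bond to nitrogen it bears one hydrogen and is joined to C8. C8 and C9 are the methylene groups, bonded to each other, and C9 also carries O7. O7 has two neighbours, C9 and the amino nitrogen, and bears no hydrogen. No atom in the drawing bears a formal charge, and the reactant has no ring. The new bond C4-O7 joins the two atoms at the ends of the methylene pair. C8-C4 breaks and C9-O7 breaks, which detaches both methylene carbons from the chain, and C9-C8 rises to a double bond. At the saddle point the reacting atoms C4, C8, C9 and O7 form a ring of four atoms. Two molecules result: ethene, made of C9 and C8 with two hydrogens on each, and `[H]/N=[CH:4]/[O:7]N`, in which the imine carbon C4 now bears O7 where it bore C8. Electronic energies in the gas phase, barriers from the minimum at the reactant end of the path; both levels on geometries from B3LYP-D3(BJ)/def2-SVP. Between B3LYP/def2-SVP and B3LYP-D3(BJ)/def2-SVP this step's barrier moves by -0.5 kcal/mol: from 72.9 kcal/mol to 72.4 kcal/mol. The class's own record, 343 steps computed alike: a median move of -0.1 kcal/mol, eight of ten from -0.8 kcal/mol to +0.4 kcal/mol: this step lies inside that span. In the median the class hardly moves, by -0.1 kcal/mol: what matters is the allowance; for a next step computed alike expect the barrier at B3LYP-D3(BJ)/def2-SVP within 0.7 kcal/mol of its barrier at B3LYP/def2-SVP plus the class's median: of the steps counted, eight of ten or more bear that out. This step's own barriers, 72.9 kcal/mol at B3LYP/def2-SVP and 72.4 kcal/mol at B3LYP-D3(BJ)/def2-SVP, differ by 0.5 kcal/mol; the class's median added gives a sum of 72.8 kcal/mol, 0.4 kcal/mol away: within the allowance. The 343 steps counted include this step.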